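Start with the azide `C=C[N:3]=[N+:7]=[N-:9]`. Its three nitrogen atoms form the chain N3, N7, N9: N3 carries a vinyl group, N7 in the middle bears the formal positive charge, and N9 at the open end bears the formal negative charge. The other molecule, `[CH:4]#[C:2]Cc1ccccn1`, ends in the triple bond C2-C4. C4 carries a hydrogen, and C2 carries a methylene group, which joins it to a pyridine ring at the carbon next to the ring nitrogen.

The labelled reaction is `C=C[N:3]=[N+:7]=[N-:9].c1ccc(C[C:2]#[CH:4])nc1>>C=C[n:3]1[n:7][n:9][cH:4][c:2]1Cc1ccccn1`. The step drawn here, read from left to right, is a 1,3-dipolar cycloaddition of an azide to an alkyne.

The product `C=C[n:3]1[n:7][n:9][cH:4][c:2]1Cc1ccccn1` holds a five-membered ring of three nitrogen atoms and two carbon atoms. N3-C2 forms and N9-C4 forms, and these two new bonds join the azide chain to the two alkyne carbons. N3 and C2 belong to different molecules at the start, as do N9 and C4. N3 keeps the vinyl group and C2 keeps the methylene group, so these two groups stand on neighbouring ring atoms. C4 keeps its hydrogen and is bonded to N9 in the ring. The pyridine ring stays as drawn, one methylene group away from the new ring.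

What is left to find out concerns the path between these structures: the lengths of the new bonds along it, the place of the transition state, and its height. What follows is electronic energy at B3LYP-D3(BJ)/def2-SVP in the gas phase, with each barrier counted from the complex of the two partners, wherever nothing else is named. Charges are IAO charges and bond orders are Wiberg bond orders in the IAO basis.

The atoms to watch are N3 with C2, and N9 with C4. 25% into the stretch of the path in which the bonds change, the electronic energy at B3LYP-D3(BJ)/def2-SVP in the gas phase stands at 18.1 kcal/mol above the complex of the two partners; N3-C2 is 2.28 Å long (bond order 0.20), N9-C4 is 2.19 Å long (0.26).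

Where does the transition state lie? 30% of the stretch of the path in which the bonds change lies before the transition state. Judged by how far the bond changes have come at the transition state, 22% on average (under 40% early, over 60% late), the transition state is early; the per cent of the stretch says where it lies on the way, which is another measure. The path has a single stage.

How high does the path reach? The calculation finds a barrier of 18.5 kcal/mol at B3LYP-D3(BJ)/def2-SVP in the gas phase, in electronic energy, above the complex of the two partners. Beside it stands a barrier of 23.9 kcal/mol at ωB97M-V/def2-TZVP//B3LYP-D3(BJ)/def2-SVP in the gas phase, in electronic energy, above the complex of the two partners.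

What lengths do N3-C2 and N9-C4 have where the stretch of bond change runs out? 100% into the stretch of the path in which the bonds change, the electronic energy at B3LYP-D3(BJ)/def2-SVP in the gas phase stands at 56.4 kcal/mol below the complex of the two partners; N3-C2 is 1.47 Å long (bond order 1.14), N9-C4 is 1.38 Å long (1.28).

The point at 100% of that stretch is not the path's end: its energy stands 10.5 kcal/mol above the minimum at the product end of the path. The calculation gives a reaction energy of -66.9 kcal/mol at B3LYP-D3(BJ)/def2-SVP in the gas phase, in electronic energy, between the minima at the two ends of the path.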